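`O=C1C[C:2]2(C1)[O:6][CH2:5]2`

The bonds to be made and broken all lie among C2, C5, O6 and H5, and the labelled reaction draws them: `O=C1C[C:2]2(C1)[O:6][CH2:5]2>>O=C1C[CH:2]([O+:6]=[CH-:5])C1`. A carbon-hydrogen bond forms, a carbon-carbon bond breaks, a carbon-hydrogen bond breaks and a carbon-oxygen single bond becomes a double bond: this step and the other members of its class, steps that start from one molecule, taken from two public data sets and computed anew, share this pattern of bonds. Membership goes by the changing bonds and by which of them share an atom, not by what else the molecule bears; the largest member has 10 non-hydrogen atoms. The reactant is a spiro compound: C2 belongs both to a four-membered ring, a cyclobutanone, and to a three-membered epoxide ring closed by O6 and C5. Within the cyclobutanone, C2 stands opposite the carbonyl carbon, with a methylene carbon on either side. C5 is the methylene carbon of the epoxide, and H5 is one of its two hydrogens. O6 is bonded to C2 and C5 and carries no formal charge as drawn. In the step, the C2-H5 bond forms and the C5-H5 bond breaks, which places H5 on the other carbon of the epoxide. The C2-C5 bond breaks as well, and that opens the epoxide ring between its two carbons. The C5-O6 bond rises to a double bond. At the saddle point three of the four named atoms form a ring, and the fourth lies outside it. The product is a cyclobutanone in which C2 now bears the former H5 and O6 beside its two ring methylene carbons; O6 carries a formal positive charge and is double-bonded to C5, and C5 carries a formal negative charge and one hydrogen. The two barriers told here count from the minimum at the reactant end of the path; in this class one molecule passes through the saddle point; all at B3LYP-D3(BJ)/def2-SVP in the gas phase, the geometries and harmonic frequencies too. A barrier with zero-point energy is the electronic barrier plus the change in the energy that vibrations retain at absolute zero. In electronic energy the barrier is 81.7 kcal/mol, with zero-point energy 78.4 kcal/mol: this step's correction comes to -3.3 kcal/mol. The class is counted over 199 steps: their median correction is -4.3 kcal/mol, and four in five of them fall between -5.3 kcal/mol and -3.2 kcal/mol; the step told here lies inside that range. With only the electronic barrier of a further step in hand: take off 4.3 kcal/mol, keep 1.1 kcal/mol as margin; at least four of five counted steps lay inside. Here: 81.7 kcal/mol less 4.3 kcal/mol leaves 77.4 kcal/mol, against 78.4 kcal/mol computed: 1.0 kcal/mol apart, inside the margin.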